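A: Start with the drawing, `C[C:8](O[NH:5][C:7]#N)=[O:1]`. C8 carries a methyl group, the carbonyl oxygen O1 and an ester oxygen. That ester oxygen is bonded to N5, and N5 bears one hydrogen and the cyano carbon C7.

B: And the product, `C[C@:8]1([O:1][C:7]#N)O[NH:5]1`?

A: C8, the former ester oxygen and N5 now make a three-membered ring. The cyano group sits on O1. The whole change is `C[C:8](O[NH:5][C:7]#N)=[O:1]>>C[C@:8]1([O:1][C:7]#N)O[NH:5]1`.

B: So which bonds are involved?

A: N5-C8 forms, which closes the small ring. C7-O1 forms, and N5-C7 breaks. C8-O1 drops to a single bond. The reacting atoms N5, C7, O1 and C8 make a ring of four atoms at the transition state.

B: What would one expect from the structures alone?

A: The forecaster reasoned that O1 would swing onto C7 and push the electrons of the bond to nitrogen onto N5. It thought that the cyano transfer would come first and that the closure of N5 onto C8 would come as a distinct later event. The path was therefore expected to run in two stages through a single saddle point.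

B: And the position of that saddle point?

A: The forecaster argued that the product should lie high above the reactant, so the transition state should sit toward the product side. The forecaster judged the step costly, since the carbonyl conjugation would be lost, a small ring with a weak nitrogen-oxygen bond would be built, and the exchange of bonds at the cyano carbon should be unfavourable.

B: Then let us walk the path. Conventions, please.

A: On the energies, what follows is electronic energy at B3LYP-D3(BJ)/def2-SVP in the gas phase wherever nothing else is named, with each barrier counted from the minimum at the reactant end of the path. For the bonds, the bond orders are of Wiberg's kind, in the IAO basis.

B: Where do the three bonds stand near the middle of the stretch?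

A: There the four-atom ring is the thing to look at: 52% into the stretch of the path in which the bonds change, the electronic energy at B3LYP-D3(BJ)/def2-SVP in the gas phase stands at 80.1 kcal/mol above the minimum at the reactant end of the path; N5-C8 is 1.50 Å long (bond order 0.73), C7-O1 is 1.70 Å long (0.48), N5-C7 is 1.49 Å long (0.85).

B: Where is the top of the path?

A: In the calculation, the transition state comes at 60% of the stretch of the path in which the bonds change. On its position: the blind forecast that the transition state would be late does not hold: judged by how far the bond changes have come, the transition state is central.

B: How high is it?

A: The path's own level has a barrier in electronic energy above the minimum at the reactant end of the path at B3LYP-D3(BJ)/def2-SVP in the gas phase that comes to 81.8 kcal/mol. The single point on the same geometry yields a barrier in electronic energy above the minimum at the reactant end of the path at ωB97M-V/def2-TZVP//B3LYP-D3(BJ)/def2-SVP in the gas phase that comes to 78.0 kcal/mol.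

B: Against what was said beforehand?

A: The blind forecast of 50.0 kcal/mol for the barrier in electronic energy above the minimum at the reactant end of the path at B3LYP-D3(BJ)/def2-SVP in the gas phase was 31.8 kcal/mol too low.

B: Now the sequence. When does each bond pass its midpoint?

A: For the ring closure, N5-C8 reaches half of its change at 36% of the stretch of the path in which the bonds change. For the new bond to oxygen, C7-O1 reaches half of its change at 57% of that stretch. For the bond from nitrogen to the cyano carbon, N5-C7 reaches half of its change at 67% of that stretch.

B: What does that say about closure against cyano transfer?

A: As to the two bonds at N5, the blind forecast that N5-C7 would change before N5-C8 along the path does not hold: along the path N5-C7 lags behind N5-C8. Also, along the path C7-O1 lags behind N5-C8.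

B: And the number of stages?

A: The blind forecast that the path would run in two stages does not hold: along the path the bonds change in one stage.

B: Finish at the product end. What should I look at there?

A: Look at the three-membered ring and the cyano carbon on its new oxygen: 98% into the stretch of the path in which the bonds change, the electronic energy at B3LYP-D3(BJ)/def2-SVP in the gas phase stands at 53.1 kcal/mol above the minimum at the reactant end of the path; N5-C8 is 1.41 Å long (bond order 0.97), C7-O1 is 1.34 Å long (1.06), N5-C7 is 2.05 Å long (0.12).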